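`c1ccc([N+:9](=[CH2:2])[CH-:6]/[CH:5]=[CH:4]\[CH3:10])cc1`

H10-C10 has to break and H10-C2 has to form in `c1ccc([N+:9](=[CH2:2])[CH-:6]/[CH:5]=[CH:4]\[CH3:10])cc1>>c1ccc([N:9]([CH3:2])/[CH:6]=[CH:5]\[CH:4]=[CH2:10])cc1`. As drawn, from left to right, this step is a [1,6] shift of hydrogen from a methyl group, cis to the dipole on the far carbon of the vinyl group, to the methylene end of a vinyl azomethine ylide, giving an N-methyl-1-aminodiene. Trust nothing on the strength of that name: read the drawing atom by atom. On the left, N9 carries the positive formal charge and a double bond to C2, the methylene end. C6 carries the negative formal charge. C5 and C4 share a double bond. C10 is the methyl carbon on C4, and H10 is one of its hydrogens. The phenyl ring on N9 appears on both sides. On the right, C2 is a methyl carbon holding the former H10, N9 carries no formal charge, C6 carries none either, and C10 is the methylene end of the diene. The chain C10, C4, C5, C6, N9, C2 joins the carbon that gives up H10 to the carbon that takes it. The drawing demands changes along that chain too. N9-C2 drops to a single bond. C4-C5 drops to a single bond. C5-C6 rises to a double bond. C10-C4 rises to a double bond.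

Terms have to be agreed on ahead of any claim: the level is B3LYP-D3(BJ)/def2-SVP in the gas phase, the energies are given in electronic energy and a barrier is counted from the minimum at the reactant end of the path, unless something else is named, and the bond orders are of Wiberg's kind, in the IAO basis. Now test H10 itself. Where does it stand between C10 and C2 near the start? At 2% of the stretch of the path in which the bonds change, the electronic energy at B3LYP-D3(BJ)/def2-SVP in the gas phase is 0.9 kcal/mol above the minimum at the reactant end of the path, with H10-C2 at 1.92 Å (bond order 0.11), H10-C10 at 1.13 Å (0.84). Where does the transition state for H10 lie? 32% of the stretch of the path in which the bonds change lies before the transition state. How far have H10-C10 and H10-C2 come there by their bond orders? Early or late is judged here by the bond orders: on average the two forming and breaking bonds have come 29% of their way at the transition state (early under 40%, late over 60%), which makes it early; the place on the way, in per cent of the stretch, is a second measure. How high must H10 climb to pass from C10 to C2? The crossing carries a 2.6 kcal/mol barrier at B3LYP-D3(BJ)/def2-SVP in the gas phase, in electronic energy, above the minimum at the reactant end of the path. Beside it, the calculation has a 5.0 kcal/mol barrier at ωB97M-V/def2-TZVP//B3LYP-D3(BJ)/def2-SVP in the gas phase, in electronic energy, above the minimum at the reactant end of the path.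

What remains of H10-C10, and what has H10-C2 become, near the close of the stretch? At 96% of the stretch of the path in which the bonds change, the electronic energy at B3LYP-D3(BJ)/def2-SVP in the gas phase is 21.0 kcal/mol below the minimum at the reactant end of the path, with H10-C2 at 1.10 Å (bond order 0.90), H10-C10 at 2.01 Å (0.04). From the point at 96% of that stretch the energy has 4.6 kcal/mol yet to fall to the minimum at the product end of the path. For the step as drawn, the calculation finds a reaction energy of -25.6 kcal/mol at B3LYP-D3(BJ)/def2-SVP in the gas phase, in electronic energy, between the minima at the two ends of the path.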